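`FC(F)[CH2:1][OH:4].c1ccc(/[CH:5]=[N:6]/c2ncco2)cc1`

C1 of the alcohol `[OH:4][CH2:1]C(F)F` bears the difluoromethyl group, the oxygen O4, the hydrogen H1 and one further hydrogen, and O4 bears the hydrogen H4. In the imine `[CH:5](=[N:6]\c1ncco1)/c1ccccc1`, C5 bears a phenyl group and one hydrogen, and N6 bears an oxazole ring. The step is drawn as `FC(F)[CH2:1][OH:4].c1ccc(/[CH:5]=[N:6]/c2ncco2)cc1>>FC(F)[CH:1]=[O:4].c1ccc([CH2:5][NH:6]c2ncco2)cc1`.

The step drawn here, read from left to right, is an uncatalysed transfer of two hydrogens from an alcohol to an imine.

H1 leaves C1 for C5, and H4 leaves O4 for N6. So H1-C5 and H4-N6 form, while H1-C1 and O4-H4 break. As drawn, C1-O4 rises to a double bond and C5-N6 drops to a single bond.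

What should these groups do to the step? The forecaster pictured both hydrogens moving in one event through a single cyclic arrangement, and it expected a path in a single stage. The forecaster reasoned that the difluoromethyl group on C1 would make H1 weakly hydridic and raise the barrier of an uncatalysed transfer. It reasoned that the oxazole ring would make N6 less basic and push the proton transfer later. The forecaster concluded that H1-C1 would change before O4-H4. The forecaster argued that the fluorines would also destabilise the aldehyde formed at C1 and O4. It expected little driving force and therefore a central transition state.

What follows is electronic energy at B3LYP-D3(BJ)/def2-SVP in the gas phase, with each barrier counted from the complex of the two partners, wherever nothing else is named. The bond orders are of Wiberg's kind, in the IAO basis.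

Where do H1 and H4 stand between their old and new partners? 5% into the stretch of the path in which the bonds change, the electronic energy at B3LYP-D3(BJ)/def2-SVP in the gas phase stands at 15.9 kcal/mol above the complex of the two partners; H1-C5 is 1.86 Å long (bond order 0.06), H4-N6 is 1.61 Å long (0.15), H1-C1 is 1.10 Å long (0.87), O4-H4 is 0.99 Å long (0.73).

Where does the transition state lie on that stretch? The transition state comes at 50% of the stretch of the path in which the bonds change. The blind forecast that the transition state would be central holds: the four forming and breaking bonds have made 55% of their change in bond order at the transition state, on average: by that measure (under 40% early, over 60% late) it is central; where it lies on the way, in per cent of the stretch, is another measure.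

How high is the climb to it? The calculation gives a barrier of 39.4 kcal/mol above the complex of the two partners, in electronic energy at ωB97M-V/def2-TZVP//B3LYP-D3(BJ)/def2-SVP in the gas phase. The path itself comes out with a barrier of 36.1 kcal/mol above the complex of the two partners, in electronic energy at B3LYP-D3(BJ)/def2-SVP in the gas phase. The blind forecast of 38.0 kcal/mol for the barrier in electronic energy above the complex of the two partners at B3LYP-D3(BJ)/def2-SVP in the gas phase proved 1.9 kcal/mol too high, which counts as a hit.

And the shape of the path? The blind forecast that the path would run in one stage holds: the path has a single stage.

Do the bonds change together or one after the other? The forecast that H1-C1 would change before O4-H4 along the path has the numbers leaning against it: they put O4-H4 ahead, though not by enough on every measure for a firm call. H1-C1 reaches half of its change at 54% of the stretch of the path in which the bonds change, and O4-H4 reaches half of its change at 41% of that stretch.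

Past the saddle, where do H1 and H4 stand? 98% into the stretch of the path in which the bonds change, the electronic energy at B3LYP-D3(BJ)/def2-SVP in the gas phase stands at 19.3 kcal/mol above the complex of the two partners; H1-C5 is 1.12 Å long (bond order 0.84), H4-N6 is 1.02 Å long (0.84), H1-C1 is 1.85 Å long (0.07), O4-H4 is 1.81 Å long (0.05). The point at 98% of that stretch is not the path's end: its energy stands 11.8 kcal/mol above the minimum at the product end of the path. The step has a reaction energy of 7.5 kcal/mol between the minima at the two ends of the path, in electronic energy at B3LYP-D3(BJ)/def2-SVP in the gas phase.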